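Study note on one step, with the drawing up front: `CC(C)(C)[CH:6]=[N+:4]=[N-:1].C[C:3]#[C:9]C=O>>CC(C)(C)[C@@H:6]1[N:4]=[N:1][C:3](C)=[C:9]1C=O`.

The forecaster thought of the diazo compound as a three-atom unit with C6 and N1 as its two ends, and it thought of the alkyne as a two-atom unit, C3 and C9.

As drawn, from left to right, this step is a 1,3-dipolar cycloaddition of a diazo compound to an alkyne.

Partner A is `CC(C)(C)[CH:6]=[N+:4]=[N-:1]`, which bears N1, N4 and C6, and partner B is `C[C:3]#[C:9]C=O`, which bears C3 and C9.

Reading the drawing for myself: C6 carries the tert-butyl group and one hydrogen, C9 carries the aldehyde, and C3 carries the methyl group. Two bonds form, C6-C9 and N1-C3. The drawn product is a five-membered ring running C6, N4, N1, C3, C9, with a double bond between N4 and N1 and another between C3 and C9. C6 is a stereocentre in that ring, and C6-N4 drops to a single bond.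

The forecaster reasoned that C6 would be the nucleophilic end of partner A. It mistakenly reasoned that the aldehyde would make C9 the electrophilic carbon of partner B, and that the methyl group would leave C3 the less reactive one, when in fact the aldehyde makes the far carbon, C3, the electrophilic one. From that mistaken premise, the forecaster concluded that C6-C9 would pair two matched ends and would be the shorter forming bond at the transition state. N1-C3 was expected to be the longer one, since it would join the weaker nitrogen end to the methyl-bearing carbon. The forecaster judged that the tert-butyl group and the aldehyde would be forced toward each other as C6-C9 forms, and that this would push the barrier up. The forecaster argued that closing a strongly conjugated ring from a triple bond should release a lot of energy. It concluded that the transition state should be early, with both new bonds still long and the partners little distorted.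

Now the calculation, one question at a time. How many stages does the path have? The path has a single stage. The reacting atoms form a ring of five atoms at the transition state. Geometry comes before any energy in these notes.

On the carbon-carbon side, the optimised saddle point has C6-C9 measuring 2.37 Å at the transition state. The forecast of 2.22 Å for C6-C9 was 0.15 Å too short, which counts as a hit.

On the nitrogen-carbon side, the same structure has N1-C3 measuring 2.13 Å. The forecast of 2.50 Å for N1-C3 was 0.37 Å too long. The guess that C6-C9 would be the shorter forming bond does not hold: N1-C3 is the shorter one.

For a yardstick, the finished ring has C6-C9 measuring 1.51 Å at the product end of the path and N1-C3 measuring 1.43 Å.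

A note on terms for the next part: by bond order is meant the Wiberg bond order in the IAO basis, by charge the IAO charge, at B3LYP-D3(BJ)/def2-SVP. The saddle point carries a bond order of 0.25 for C6-C9 at the transition state and a bond order of 0.33 for N1-C3. Expressed as progress, C6-C9 has made 25% of its change in bond order, and N1-C3 has made 29% of its change in bond order. On average the two forming bonds stand at 27% of their change in bond order, and the step has a synchronicity of 0.92 at the transition state. Inside the partners, the computed structure has a bond order of 1.35 for C6-N4 at the transition state, a bond order of 2.38 for C9-C3 and a bond order of 2.23 for N4-N1.

So where on the path does the saddle point stand? The blind forecast that the transition state would be early holds: the saddle point is early.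

Orbitals next, for the direction of electron flow. Here the gap from the HOMO of partner A to the LUMO of partner B at B3LYP-D3(BJ)/def2-SVP, 3.9 eV, is smaller than the gap from the HOMO of partner B to the LUMO of partner A at B3LYP-D3(BJ)/def2-SVP, 6.1 eV. At the saddle point, partner A has given up 0.16 e of charge at the transition state, and partner B has taken up 0.16 e of charge at the transition state.

Now energies, with the convention written down once. Energies are given in electronic energy at ωB97M-V/def2-TZVP//B3LYP-D3(BJ)/def2-SVP in the gas phase and a barrier is counted from the separated molecules, unless something else is named. The price of bending each partner into shape comes up in this comparison: the electronic distortion energy of partner A at B3LYP-D3(BJ)/def2-SVP in the gas phase, 16.5 kcal/mol, is larger than that of partner B, 11.3 kcal/mol. Against those two costs stands an electronic interaction energy of -21.4 kcal/mol between the two distorted partners at the transition state at B3LYP-D3(BJ)/def2-SVP in the gas phase. The 16.5 kcal/mol of electronic energy to distort partner A, the 11.3 kcal/mol of electronic energy to distort partner B and the electronic interaction energy of -21.4 kcal/mol between them add up to the barrier of 6.4 kcal/mol in electronic energy above the separated molecules at B3LYP-D3(BJ)/def2-SVP in the gas phase. For the step as a whole, the calculation has a reaction energy of -60.7 kcal/mol between the separate, relaxed molecules of the two sides, in electronic energy at ωB97M-V/def2-TZVP//B3LYP-D3(BJ)/def2-SVP in the gas phase.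

Last question: how high is the barrier across the methods?

Keeping the structures of the saddle point and of the minima on both sides as B3LYP-D3(BJ)/def2-SVP gave them, the barrier in electronic energy above the separated molecules in the gas phase is 6.4 kcal/mol at B3LYP-D3(BJ)/def2-SVP, 13.6 kcal/mol at B3LYP/6-31G(d), 9.7 kcal/mol at B3LYP-D3(BJ)/def2-TZVP, 8.3 kcal/mol at PBE0-D3(BJ)/def2-TZVP and 10.7 kcal/mol at ωB97M-V/def2-TZVP. The blind forecast of 16.0 kcal/mol for the barrier in electronic energy above the separated molecules at ωB97M-V/def2-TZVP//B3LYP-D3(BJ)/def2-SVP in the gas phase was 5.3 kcal/mol too high.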